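`C[N+:8](=[CH2:2])[CH-:1]/[CH:10]=[C:7](/c1ccccc1F)[CH3:5]`

Start with what sits at the reacting atoms: C5 is a methyl carbon on C7, C7 also carries an ortho-fluorophenyl group, and C2 is a methylene carbon on N8, which also carries a methyl group. The reaction as drawn: `C[N+:8](=[CH2:2])[CH-:1]/[CH:10]=[C:7](/c1ccccc1F)[CH3:5]>>C[N:8]([CH3:2])/[CH:1]=[CH:10]\[C:7](c1ccccc1F)=[CH2:5]`. The step drawn here, read from left to right, is a [1,6] shift of hydrogen from a methyl group, cis to the dipole on the far carbon of the vinyl group, to the methylene end of a vinyl azomethine ylide, giving an N-methyl-1-aminodiene.

The left side is one overall neutral molecule with two formal charges, plus on N8 and minus on C1. N8 is double-bonded to C2 and single-bonded to C1. C1 is bonded to C10, and C10 is double-bonded to C7. The right side has no formal charges. N8 there holds three single bonds: to its methyl group, to C2, which is now another methyl carbon, and to C1. The chain C1, C10, C7, C5 is the diene, with the amino nitrogen on C1 and the ortho-fluorophenyl group on C7.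

One bond is new, H5-C2, and one is gone, H5-C5: H5 passes from C5 to C2, and C5 ends as a methylene end. The drawn bonds around them change too: N8-C2 drops to a single bond, C7-C10 drops to a single bond, C10-C1 rises to a double bond, and C5-C7 rises to a double bond.

Electronic energies in the gas phase are used throughout; the geometries come from B3LYP-D3(BJ)/def2-SVP and stay the same at both levels; by reaction energy is meant the difference between the reactant and the product, each at its lowest located minimum. At M06-2X/def2-TZVP this step's reaction energy is -20.7 kcal/mol; at ωB97M-V/def2-TZVP it is -23.3 kcal/mol: the reaction energy shifts by -2.6 kcal/mol. Over 127 counted steps of this class, shifts run from -2.6 kcal/mol to -1.0 kcal/mol in eight cases of ten, with a median of -1.7 kcal/mol; this step is among those counted and lies at the lower end of that span. On a further step of the class, the reaction energy at ωB97M-V/def2-TZVP is estimated as the one at M06-2X/def2-TZVP less 1.7 kcal/mol, give or take 0.9 kcal/mol, as far as that span reaches from the median; such a margin covers the move from one level to the other and says nothing of the error left at the second; in this class the margin exceeds half of the median shift (0.9 kcal/mol against 1.7 kcal/mol): eight of ten counted steps shift the same way, by anything from -2.6 kcal/mol to -1.0 kcal/mol, so the rule gives the direction rather than the size. This step by the rule: -20.7 kcal/mol less 1.7 kcal/mol comes to -22.4 kcal/mol; the calculation at ωB97M-V/def2-TZVP has -23.3 kcal/mol, a gap of 0.9 kcal/mol, inside the margin; taken over unchanged, the value at M06-2X/def2-TZVP would lie 2.6 kcal/mol from the one at ωB97M-V/def2-TZVP.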